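The case discussed here begins with two small sets of substituents. In `[CH:7]#[N+:8][NH-:1]`, the carbon C7 carries one hydrogen and is joined to N8, which bears the formal positive charge; N8 is joined in turn to N1, which carries one hydrogen and the formal negative charge. In the ketone `C[C:6](c1c(F)c(F)c(F)c(F)c1F)=[O:3]`, the carbonyl carbon C6 carries a methyl group and a pentafluorophenyl ring, and its oxygen O3 has no substituent. The step under discussion is `[CH:7]#[N+:8][NH-:1].C[C:6](c1c(F)c(F)c(F)c(F)c1F)=[O:3]>>C[C@@:6]1(c2c(F)c(F)c(F)c(F)c2F)[NH:1][N:8]=[CH:7][O:3]1`.

The step drawn here, read from left to right, is a 1,3-dipolar cycloaddition of a nitrile imine to a carbonyl group.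

Reading the drawing from left to right, two bonds form in the same step: C7-O3 and N1-C6. The bond O3-C6 drops to a single bond, and C7-N8, drawn as a triple bond on the left, is drawn as a double bond on the right. The product is a five-membered ring running through C6, N1, N8, C7 and O3, and C6 keeps both its methyl group and its pentafluorophenyl ring.

The saddle point and the minima on both sides were optimised at B3LYP-D3(BJ)/def2-SVP, and each other level is a single point on those geometries. Two questions remain open. How high is the barrier on the way to this ring, and how far does that number differ from level to level?

Unless something else is named, barriers are counted from the separated molecules and given in electronic energy, in the gas phase, at B3LYP-D3(BJ)/def2-SVP. The shifts come ahead of the barriers themselves. With B3LYP-D3(BJ)/def2-SVP as the reference, B3LYP/6-31G(d)//B3LYP-D3(BJ)/def2-SVP gives a barrier, counted from the separated molecules, that is 6.2 kcal/mol higher, in electronic energy in the gas phase. One level remains. With B3LYP-D3(BJ)/def2-SVP as the reference, PBE0-D3(BJ)/def2-SVP//B3LYP-D3(BJ)/def2-SVP moves the barrier, counted from the separated molecules, by no more than 0.4 kcal/mol, in electronic energy in the gas phase: the two values count as about the same.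

What are the barriers themselves? Level after level on the same structures (the saddle point and the minima on both sides, from B3LYP-D3(BJ)/def2-SVP), the barrier in electronic energy above the separated molecules in the gas phase reads 4.5 kcal/mol at B3LYP-D3(BJ)/def2-SVP, 10.7 kcal/mol at B3LYP/6-31G(d) and 4.1 kcal/mol at PBE0-D3(BJ)/def2-SVP.

The remaining question concerns the two ends of the step, the separated partners on the left and the ring `C[C@@]1(c2c(F)c(F)c(F)c(F)c2F)NN=CO1` on the right. The geometry's own level gives a reaction energy of -47.8 kcal/mol between the separate, relaxed molecules of the two sides, in electronic energy at B3LYP-D3(BJ)/def2-SVP in the gas phase. The next single point yields a reaction energy of -43.2 kcal/mol between the separate, relaxed molecules of the two sides, in electronic energy at B3LYP/6-31G(d)//B3LYP-D3(BJ)/def2-SVP in the gas phase. The last value in this series is a reaction energy of -55.9 kcal/mol between the separate, relaxed molecules of the two sides, in electronic energy at PBE0-D3(BJ)/def2-SVP//B3LYP-D3(BJ)/def2-SVP in the gas phase.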